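The reactant end of the path holds a nitrone and an imine, two partners whose atoms carry the labels of the reaction as drawn: `C/[CH:1]=[N+:9](/C)[O-:3].C[C:2](C)=[N:6]C(F)(F)F>>C[C@@H:1]1[N:9](C)[O:3][N:6](C(F)(F)F)[C:2]1(C)C`. The step drawn here, read from left to right, is a 1,3-dipolar cycloaddition of a nitrone to an imine. This way round is computed here as a rival to the other one; whether partners of these two kinds take it in an experiment is not said here.

In the nitrone, C1 bears a methyl group and a hydrogen and is double-bonded to N9; N9 bears a methyl group and a formal positive charge and is joined to O3, which carries a formal negative charge. In the imine, C2 bears two methyl groups and is double-bonded to N6, and N6 bears the trifluoromethyl group. Two bonds form, C1-C2 and O3-N6. Each of them links the two partners, so a ring of five atoms closes in the product, with the atoms in the sequence C1, C2, N6, O3, N9. C1-N9 drops to a single bond. C2-N6 drops to a single bond. In the product, C1 is a stereocentre, C2 keeps its two methyl groups, and N6 is bonded to O3, to C2 and to the carbon of the trifluoromethyl group. The transition state of this step is exo.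

Two conventions apply to the path. Energies are given in electronic energy at B3LYP-D3(BJ)/def2-SVP in the gas phase, unless something else is named, and a barrier is counted from the complex of the two partners. By bond order is meant the Wiberg bond order in the IAO basis, by charge the IAO charge.

The atoms to look at are C1 and C2, and O3 and N6. At 26% of the stretch of the path in which the bonds change the electronic energy at B3LYP-D3(BJ)/def2-SVP in the gas phase is 18.0 kcal/mol above the complex of the two partners, with C1-C2 at 2.31 Å (bond order 0.19), O3-N6 at 2.36 Å (0.10).

Where does the transition state lie? The transition state lies at 54% of the stretch of the path in which the bonds change. The climb to that saddle point comes out as a 27.6 kcal/mol barrier in electronic energy above the complex of the two partners at B3LYP-D3(BJ)/def2-SVP in the gas phase. A second level of theory gives a 32.5 kcal/mol barrier in electronic energy above the complex of the two partners at ωB97M-V/def2-TZVP//B3LYP-D3(BJ)/def2-SVP in the gas phase.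

How far apart are C1 and C2, and O3 and N6, at the saddle point? At 54% of the stretch of the path in which the bonds change the electronic energy at B3LYP-D3(BJ)/def2-SVP in the gas phase is 27.6 kcal/mol above the complex of the two partners, with C1-C2 at 1.84 Å (bond order 0.63), O3-N6 at 2.16 Å (0.32). Which of the two new bonds has come further there? C1-C2 is further along than O3-N6 at the transition state. How far have the bond changes come on average? Judged by how far the bond changes have come at the transition state, 51% on average (under 40% early, over 60% late), the transition state is central; the per cent of the stretch says where it lies on the way, which is another measure.

Do C1-C2 and O3-N6 change together or one after the other? Along the path C1-C2 changes before O3-N6. In the calculation, C1-C2 reaches half of its change at 45% of the stretch of the path in which the bonds change, and O3-N6 reaches half of its change at 67% of that stretch. Along the path the bonds change in one stage.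

The pairs to look at next are again C1 with C2 and O3 with N6. At 100% of the stretch of the path in which the bonds change the electronic energy at B3LYP-D3(BJ)/def2-SVP in the gas phase is 22.3 kcal/mol above the complex of the two partners, with C1-C2 at 1.58 Å (bond order 0.92), O3-N6 at 1.55 Å (0.85). The point at 100% of that stretch is not the path's end: its energy stands 3.3 kcal/mol above the minimum at the product end of the path. The step has a reaction energy in electronic energy between the minima at the two ends of the path at B3LYP-D3(BJ)/def2-SVP in the gas phase that comes to 19.0 kcal/mol.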